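What could the forecaster see? Only the drawn structures, the list of bonds that change, and the question. No length, no bond order, no energy. I put myself in the same seat and read the drawing.

The whole step is `C[C:7](=[O:10])[CH:1](C)C.[NH2+]=[C-:4][NH2:6]>>C[C:7]([OH:10])=[C:1](C)C.[H]/[N:6]=[CH:4]\N`. One reactant is the ketone `C[C:7](=[O:10])[CH:1](C)C`. Its C7 carries O10 by a double bond, and its neighbour C1 carries two methyl groups and H1. The other reactant is `[NH2:6][C-:4]=[NH2+]`. Its C4 is drawn with a negative formal charge between two nitrogens, and N6 holds H6. The products are the enol `CC(C)=C(C)O` and `[H]/N=C\N`.

I list the changes. C4-H1 forms. O10-H6 forms. C1-H1 breaks. H6-N6 breaks. That is two bonds formed and two broken. In the drawing C7-C1 rises to a double bond, C7-O10 drops to a single bond, C4-N6 rises to a double bond, and the bond from C4 to the other nitrogen drops to a single bond. The reacting atoms C1, H1, C4, N6, H6, O10 and C7 make up a ring of seven atoms at the transition state.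

Now the forecast. The forecaster reasoned that making the enol from the ketone would cost some energy. It reasoned that turning the carbene partner into its product should give back much more. The step was therefore expected to release a good deal of energy, and the forecaster argued that this should make the transition state early. The forecaster thought that C4 would act as a strong base toward a moderately acidic H1. The oxygen, in the forecaster's view, should take up H6 only once negative charge had built up on it.

For the barrier the forecaster weighed two things. It reasoned that the tertiary C1 should be a somewhat poorer source of H1, which would push the barrier up a little. It also reasoned that attraction between the two reactants should pull the transition state down. The barrier was expected to be low and positive.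

For the geometry, the forecaster pictured H1 between the two carbons in an early to middling position. C4-H1 should then be stretched beyond a normal bond. H6 was expected to sit mostly on N6 while leaning toward O10, so O10-H6 should be a long contact.

I turn to the calculation.

Bond orders (Wiberg, IAO basis) and IAO charges are ours, at B3LYP-D3(BJ)/def2-SVP on the geometries of the RGD1 data set. The saddle point and the energies are that set's own: electronic energies at B3LYP-D3/TZVP in the gas phase, each side as the set optimised it, each molecule on its own. The set assigned the saddle point to this reaction with a trained classifier, and it reports no path followed from it at a DFT level.

I take the hydrogen between the carbons. The optimised saddle point has C4-H1 measuring 1.37 Å at the transition state. On that distance: the forecast of 1.48 Å for C4-H1 is 0.11 Å longer than the calculated value and counts as a hit. Its partner on the ketone side shows C1-H1 measuring 1.47 Å.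

Next the hydrogen between nitrogen and oxygen. Here the geometry shows O10-H6 measuring 1.82 Å. The forecast of 1.65 Å for O10-H6 is 0.17 Å shorter than the calculated value. The bond it comes from appears with H6-N6 measuring 1.03 Å.

How far has each bond come? For the carbon pair, C4-H1 stands at 57% of its change in bond order, and C1-H1 stands at 61% of its change in bond order. For the other pair, O10-H6 stands at 11% of its change in bond order, and H6-N6 stands at 12% of its change in bond order. I set the two forming bonds side by side: C4-H1 is further along than O10-H6 at the transition state. The two breaking bonds as well: C1-H1 is further along than H6-N6 at the transition state. The spread among the four shows up as a synchronicity of 0.55 at the transition state. And on average the four forming and breaking bonds stand at 36% of their change in bond order at the transition state. As for where the saddle point lies: the blind forecast that the transition state would be early holds: the saddle point is early.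

The skeleton gets a look too. I find a bond order of 1.23 for C7-C1 at the transition state and a bond order of 1.56 for C7-O10. On the other partner there is a bond order of 1.50 for C4-N6.

The energies remain. The balance of the two sides is a -7.5 kcal/mol reaction energy. For the way back the calculation has a 19.2 kcal/mol reverse barrier above the separate products. In the forward direction I read a barrier above the separate reactants that comes to 11.7 kcal/mol. Against that figure, the blind forecast of 6.0 kcal/mol for the barrier lies 5.7 kcal/mol under the calculated value.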